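`C[c:4]1[c:9](O)[n:6][nH][c:2]1O`

A hydroxyl group sits on C2, another on C9, and a methyl group on C4, the ring carbon between them, in the reactant `C[c:4]1[c:9](O)[n:6][nH][c:2]1O`, which gives the product `C[C:4]1=[C:9](O)[N:6]2N[C@:2]21O`. The steps of one class all share one pattern of changing bonds between the same elements; in this step a carbon-nitrogen bond forms, an aromatic carbon-carbon bond becomes a double bond, an aromatic carbon-carbon bond becomes a single bond, two aromatic carbon-nitrogen bonds become single bonds and an aromatic nitrogen-nitrogen bond becomes a single bond; the members are steps that start from one molecule, taken from two public data sets and computed anew. In the steps of one class the same bonds change and the same ones share an atom; the members have at most 10 non-hydrogen atoms. The reactant is a neutral five-membered aromatic ring of three carbons and two adjacent nitrogens. N6 bears no hydrogen and no other group; its ring neighbours are C9 and the nitrogen that carries hydrogen, which in turn is bonded to C2. C2 and N6 are not neighbours in the ring: that nitrogen stands between them on one side, C4 and C9 on the other. The new bond C2-N6 joins these two atoms, C2-C4 drops to a single bond, C9-N6 drops to a single bond, and C9-C4 rises to a double bond. The product is a neutral fused bicycle of five ring atoms: a three-membered ring of C2, N6 and the nitrogen that carries hydrogen shares the C2-N6 bond with a four-membered ring of C2, C4, C9 and N6. C2 now bears four single bonds, to N6, C4, that nitrogen and its hydroxyl oxygen, and is drawn as a stereocentre; N6 has three single bonds, to C2, C9 and that same nitrogen; the new double bond joins C4, with its methyl group, to C9, with its hydroxyl group. In this class one molecule passes through the saddle point; level, geometries and harmonic frequencies: B3LYP-D3(BJ)/def2-SVP; an ideal gas, 298.15 K, 1 atm; barriers count from the minimum at the reactant end of the path. A free energy of activation holds more than the electronic barrier: the changes in zero-point energy and thermal enthalpy, and the entropy change times minus the temperature. A correction of -1.3 kcal/mol leads from this step's barrier of 92.5 kcal/mol in electronic energy to 91.2 kcal/mol in free energy. The class is counted over 54 steps: their median correction is -2.9 kcal/mol, and four in five of them fall between -3.5 kcal/mol and -1.8 kcal/mol; the step told here lies over that range. The rule to carry over: electronic barrier less 2.9 kcal/mol gives the barrier in free energy, within 1.1 kcal/mol for at least four in five counted steps. What the median correction gives here, 89.6 kcal/mol, misses the computed 91.2 kcal/mol by 1.6 kcal/mol: outside the margin.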